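The forecaster could see the two structures, the level and the bonds that change, but it could see no number of the calculation. What stood before it was this reaction: `C[Si](C)(C)[C:8](=[O:10])[CH:1]=[C:5]=[O:4].[CH2:9]=[O:7]>>C[Si](C)(C)[C:8]1=[CH:1][C:5](=[O:4])[O:7][CH2:9][O:10]1`. The step drawn here, read from left to right, is a [4+2] cycloaddition of an alpha-oxoketene with a carbonyl compound to a 1,3-dioxin-4-one. Partner A is `C[Si](C)(C)[C:8](=[O:10])[CH:1]=[C:5]=[O:4]`, which bears C1, O4, C5, C8 and O10, and partner B is `[CH2:9]=[O:7]`, which bears O7 and C9.

What does the drawing itself give? In partner A, C5 is bonded to C1 and O4, and C1 is bonded to C8. C8 bears the trimethylsilyl group and the oxygen O10. In partner B, O7 is bonded to C9. Two bonds form, O10-C9 and C5-O7. The product as drawn holds a six-membered ring.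

What could be reasoned from that drawing alone? The forecaster reasoned that C5 would be the most electrophilic site of partner A. It pictured C5 as held in a linear cumulene beside the acyl group. The forecaster expected a lone pair of O7 to attack C5 first, and it expected C5-O7 to be well advanced at the transition state. O10 should be a weak donor toward a moderately activated C9, and the forecaster concluded that O10-C9 would lag and stay long. The forecaster argued that two new bonds and a lactone should make the step strongly exothermic, and it concluded that the transition state should lie early. It reasoned that the small size of partner B should ease the barrier.

The calculation comes next, and the geometry is the place to begin. The optimised saddle point has a single imaginary frequency of 147i cm-1.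

How long is the bond from the acyl oxygen to the carbon of partner B? The optimised structure has O10-C9 at 2.19 Å at the transition state. The forecast of 2.45 Å for O10-C9 is 0.26 Å longer than the calculated value.

And the bond to the ketene carbon? This one stands with C5-O7 at 2.24 Å. The forecast of 1.85 Å for C5-O7 is 0.39 Å shorter than the calculated value. At the other end of the path, the ring holds O10-C9 at 1.42 Å at the product end of the path and C5-O7 at 1.38 Å.

How far have the bonds come at the saddle point? By bond order is meant the Wiberg bond order in the IAO basis, by charge the IAO charge, at B3LYP-D3(BJ)/def2-SVP. The two forming bonds appear with O10-C9 with a bond order of 0.17 at the transition state and C5-O7 with a bond order of 0.13. Within partner A, the same structure has C8-C1 with a bond order of 1.19, O10-C8 with a bond order of 1.66 and C1-C5 with a bond order of 1.49. In terms of progress, O10-C9 stands at 16% of its change in bond order, and C5-O7 stands at 13% of its change in bond order. The two forming bonds have made 14% of their change in bond order on average. O10-C9 and C5-O7 are about equally far along at the transition state, and the structure carries a synchronicity of 0.91 at the transition state. The blind forecast that the transition state would be early holds: the transition state is early.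

Does charge move between the partners on the way there? Partner A has given up 0.03 e of charge at the transition state, and partner B has taken up 0.03 e of charge at the transition state.

Where do the frontier orbitals of the two partners stand? Partner A has the HOMO of partner A at -6.3 eV at B3LYP-D3(BJ)/def2-SVP and the LUMO of partner A at -1.6 eV at B3LYP-D3(BJ)/def2-SVP. Partner B has the HOMO of partner B at -7.4 eV at B3LYP-D3(BJ)/def2-SVP and the LUMO of partner B at -1.3 eV at B3LYP-D3(BJ)/def2-SVP. Between the partners, the gap from the HOMO of partner B to the LUMO of partner A at B3LYP-D3(BJ)/def2-SVP, 5.8 eV, is larger than the gap from the HOMO of partner A to the LUMO of partner B at B3LYP-D3(BJ)/def2-SVP, 5.1 eV.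

The energies remain, and they need a convention. Unless something else is named, an energy here is an electronic energy at ωB97X-D/def2-SVP on geometries from B3LYP-D3(BJ)/def2-SVP in the gas phase, and a barrier is counted from the complex of the two partners.

What does it cost to bring the partners into the shape of the saddle point? The electronic distortion energy of partner A at B3LYP-D3(BJ)/def2-SVP in the gas phase, 8.4 kcal/mol, is larger than that of partner B, 1.1 kcal/mol. Against that cost stands an electronic interaction energy of -13.1 kcal/mol between the two distorted partners at the transition state at B3LYP-D3(BJ)/def2-SVP in the gas phase.

What does the whole step come to? The calculation gives a reaction energy of -37.5 kcal/mol in electronic energy between the minima at the two ends of the path at ωB97X-D/def2-SVP//B3LYP-D3(BJ)/def2-SVP in the gas phase.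

How high, then, is the climb from the complex? With the saddle point and the minima on both sides kept as optimised at B3LYP-D3(BJ)/def2-SVP, the barrier in electronic energy above the complex of the two partners in the gas phase comes to 3.5 kcal/mol at B3LYP-D3(BJ)/def2-SVP, 4.4 kcal/mol at B3LYP/6-31G(d), 6.9 kcal/mol at M06-2X/6-31G(d), 7.4 kcal/mol at ωB97X-D/def2-TZVP and 5.5 kcal/mol at ωB97X-D/def2-SVP. The blind forecast of 13.0 kcal/mol for the barrier in electronic energy above the complex of the two partners at ωB97X-D/def2-SVP//B3LYP-D3(BJ)/def2-SVP in the gas phase lies 7.5 kcal/mol over the calculated value.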